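The question is how high the barrier of the reaction `CC(C)/[CH:6]=[S+:2]/[O-:4].CC(C)[C:8]#[CH:5]>>CC(C)[C@@H:6]1[S:2][O:4][C:8](C(C)C)=[CH:5]1` lies and what its transition state looks like. The forecaster could see the structures, the bonds that change, the level, the medium and what was asked, and it could see no number of the calculation. As drawn, from left to right, this step is a 1,3-dipolar cycloaddition of a sulfine (a thiocarbonyl oxide) to an alkyne. Partner A is `CC(C)/[CH:6]=[S+:2]/[O-:4]`, which bears S2, O4 and C6, and partner B is `[CH:5]#[C:8]C(C)C`, which bears C5 and C8.

Reading the drawing, partner A is a chain of three atoms, C6, S2 and O4. C6 carries an isopropyl group and a hydrogen and is doubly bonded to S2, which bears a positive formal charge. O4 is bonded to S2 and bears a negative formal charge. Partner B offers the two carbons of its triple bond: C5 is the terminal carbon with its hydrogen, and C8 carries the second isopropyl group. Two new bonds form, C6-C5 and O4-C8, and S2 stays bonded to both C6 and O4, with C6-S2 dropping from a double to a single bond. The product ring runs through C6, S2, O4, C8 and C5 and back to C6, so a ring of five atoms closes, and it holds a double bond between C8 and C5.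

The forecaster reasoned that both new bonds would form in a single transition state. It reasoned that C6 would be the atom to bond most strongly and would reach for the terminal carbon C5. It expected the isopropyl group on C8 to hold back the O4-C8 contact, so that contact should stay the longer of the two. The forecaster judged that neither partner was activated. The alkyne would have to bend out of its linear geometry. Two sigma bonds should replace an alkyne pi bond and a weak sulfur-oxygen interaction (the forecaster's mistake: the S2-O4 bond stays, and the sulfine loses its C6-S2 pi bond), and that should make the step clearly exothermic. The transition state of such a step should come on the early side, with both forming bonds still long. From these considerations the forecaster guessed one figure for the barrier and one length for each forming bond.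

Now to the calculation. The level is ωB97M-V/def2-TZVP//B3LYP-D3(BJ)/def2-SVP in the gas phase and the energies are given in enthalpy, unless something else is named; a barrier is counted from the separated molecules. The energy balance of the whole step comes at the start: the calculation gives a -51.7 kcal/mol reaction energy in enthalpy between the separate, relaxed molecules of the two sides at ωB97M-V/def2-TZVP//B3LYP-D3(BJ)/def2-SVP in the gas phase. Between the frontier orbitals of the two partners, the gap from the HOMO of partner B to the LUMO of partner A at B3LYP-D3(BJ)/def2-SVP, 5.4 eV, is smaller than the gap from the HOMO of partner A to the LUMO of partner B at B3LYP-D3(BJ)/def2-SVP, 7.7 eV.

How high is the climb to the saddle point? Each partner deforms on the way there, and the electronic distortion energy of partner A at B3LYP-D3(BJ)/def2-SVP in the gas phase, 12.9 kcal/mol, is larger than that of partner B, 8.8 kcal/mol. Against this stands an electronic interaction energy of -12.8 kcal/mol between the two distorted partners at the transition state at B3LYP-D3(BJ)/def2-SVP in the gas phase. The 12.9 kcal/mol of electronic energy to distort partner A, the 8.8 kcal/mol of electronic energy to distort partner B and the electronic interaction energy of -12.8 kcal/mol between them add up to the barrier of 8.9 kcal/mol in electronic energy above the separated molecules at B3LYP-D3(BJ)/def2-SVP in the gas phase. Turning to enthalpy, the step has a barrier in enthalpy above the separated molecules at ωB97M-V/def2-TZVP//B3LYP-D3(BJ)/def2-SVP in the gas phase that comes to 20.4 kcal/mol. The blind forecast of 22.0 kcal/mol for the barrier in enthalpy above the separated molecules at ωB97M-V/def2-TZVP//B3LYP-D3(BJ)/def2-SVP in the gas phase lies 1.6 kcal/mol over the calculated value and counts as a hit.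

What does the saddle point look like? For the new carbon-carbon contact, the optimised structure has a C6-C5 distance of 2.13 Å at the transition state. The forecast of 2.20 Å for C6-C5 is 0.07 Å longer than the calculated value and counts as a hit. The oxygen side of the ring has an O4-C8 distance of 2.33 Å. The forecast of 2.35 Å for O4-C8 is 0.02 Å longer than the calculated value and counts as a hit. For scale, the finished ring has a C6-C5 distance of 1.51 Å at the product end of the path and an O4-C8 distance of 1.36 Å.

Distances alone leave open how far the electrons have moved between the atoms, and bond orders speak to that. The charges are IAO charges and the bond orders are of Wiberg's kind, in the IAO basis, at B3LYP-D3(BJ)/def2-SVP. The two forming bonds show a C6-C5 bond order of 0.38 at the transition state and an O4-C8 bond order of 0.23. Among the bonds already present in the partners, the same structure has a C6-S2 bond order of 1.32, a C5-C8 bond order of 2.49 and an S2-O4 bond order of 1.15.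

What remains is the course of the path itself. The path has a single stage. Along the path C6-C5 changes before O4-C8. C6-C5 has made 37% of its change in bond order at the transition state, and O4-C8 has made 22% of its change in bond order. On average the two forming bonds stand at 30% of their change in bond order. The blind forecast that the transition state would be early holds: the saddle point is early.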